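A: What can be said about this barrier before anything is computed for this molecule? Let us begin with the drawing. The reactant is `N[CH:8]1[NH:4][CH2:1]CN[CH:5]1O`, a six-membered ring that holds two nitrogen atoms. C8 bears an amino group, C5 a hydroxyl group, and these two carbons are neighbours in the ring.

B: And the product?

A: The product is `N[CH-:8]/[NH+:4]=[CH:1]\CN[CH2:5]O`, an open chain. The ring bond C5-C8 breaks. H1 leaves C1, so C1-H1 breaks, and a new bond C5-H1 forms. C1-N4 rises to a double bond. As drawn, N4 carries a positive formal charge and C8 a negative one.

B: So a hydrogen crosses from one carbon to another while the ring opens. Which atoms take part at the saddle point?

A: C1, H1, C5, C8 and N4; the reacting atoms form a ring of five.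

B: Then we need relatives.

A: I have a set of them at hand. What do the members share?

What makes these reactions one class: C5-H1 forms, C5-C8 and C1-H1 break, and C8-N4 and C1-N4 change their bond order; one reactant molecule; the RGD1 data set, computed anew at B3LYP-D3(BJ)/def2-SVP. Nothing else is shared by rule. The numbers of the class are counted over 43 of the reactions of this class from the RGD1 data set that we have computed anew, each with a path of our own that joins its two ends.

B: Before you quote an energy, state the convention.

A: Throughout, energies are given in electronic energy at ωB97M-V/def2-TZVP//B3LYP-D3(BJ)/def2-SVP in the gas phase, unless something else is named, and a barrier is counted from the minimum at the reactant end of the path. The anchor is a median barrier of the class of 83.9 kcal/mol in electronic energy above the minimum at the reactant end of the path.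

B: How wide is the spread around it?

A: At one end stands a 10th-percentile barrier of the class of 74.2 kcal/mol. At the other end stands a 90th-percentile barrier of the class of 90.5 kcal/mol.

B: What does that give for our molecule, and how did it do?

A: Here the class card's estimate of 83.9 kcal/mol for the barrier in electronic energy above the minimum at the reactant end of the path at ωB97M-V/def2-TZVP//B3LYP-D3(BJ)/def2-SVP in the gas phase, made without this reaction, came out 6.4 kcal/mol too low.

B: How good is this way of estimating over the set?

A: The count yields a mean absolute error of 5.2 kcal/mol for the card's own estimate of the barrier in electronic energy (the median of the other members), each member left out in turn.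

B: Now the molecule's own energies.

A: For this ring opening the calculation finds a 90.3 kcal/mol barrier in electronic energy above the minimum at the reactant end of the path at ωB97M-V/def2-TZVP//B3LYP-D3(BJ)/def2-SVP in the gas phase. The two ends of the path are separated by a reaction energy of 47.6 kcal/mol in electronic energy between the minima at the two ends of the path at ωB97M-V/def2-TZVP//B3LYP-D3(BJ)/def2-SVP in the gas phase.

B: Where on the path does the saddle point lie?

A: For what follows, the bond orders are of Wiberg's kind, in the IAO basis, at B3LYP-D3(BJ)/def2-SVP. By that reckoning, this is a central transition state.

B: And the three bonds there? Begin with the set.

A: The collection has a 90th-percentile C5-H1 length of 1.53 Å at the transition states of the class, a 10th-percentile C5-C8 length of 2.18 Å and a 90th-percentile C1-H1 length of 1.51 Å.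

B: How long is the ring bond in our case?

A: For that bond, the class card's estimate of 2.60 Å for C5-C8 at the transition state, made without this reaction, came out 0.47 Å too short. The optimised saddle point has C5-C8 measuring 3.07 Å at the transition state.

B: Then the two bonds to H1.

A: On the receiving side, the class card's estimate of 1.47 Å for C5-H1 at the transition state, made without this reaction, came out 0.16 Å too short. On the giving side, the class card's estimate of 1.36 Å for C1-H1 at the transition state, made without this reaction, came out 0.10 Å too long. The structure itself has C5-H1 measuring 1.63 Å at the transition state and C1-H1 measuring 1.26 Å.

B: How does the carbon-carbon cleavage stand against the hydrogen transfer?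

A: By the bond orders, C5-C8 is further along than C1-H1 at the transition state, and at the transition state, C5-H1 is less advanced than C5-C8.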